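`FC(F)(F)[S@@:5](=[O:7])[S:3][CH2:6]c1ccccc1`

Five atoms, H6, C6, S3, S5 and O7, make up the ring at the saddle point of the step `FC(F)(F)[S@@:5](=[O:7])[S:3][CH2:6]c1ccccc1>>FC(F)(F)[S:5][OH:7].c1ccc([CH:6]=[S:3])cc1`. As drawn, from left to right, this step is a syn elimination of a thiosulfinate over five centres, giving a thiocarbonyl compound and a sulfenic acid.

In the reactant, S5 carries the trifluoromethyl group and the doubly bound O7, and it is singly bonded to S3. S3 is bonded to C6, and C6 bears a phenyl ring and, among its hydrogens, H6. Reading across the arrow, H6-C6 breaks and H6-O7 forms, so a hydrogen passes from carbon to oxygen. S3-S5 breaks, which parts the reactant into two molecules. C6-S3 rises to a double bond, and S5-O7 drops to a single bond.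

The saddle point and the minima on both sides were optimised at B3LYP-D3(BJ)/def2-SVP in the gas phase, and every other level named below is a single point on those geometries. How high does the saddle point stand above the reactant at each of these levels? How far apart do the numbers lie from one level to another? And what reaction energy goes with each?

What follows is electronic energy at B3LYP-D3(BJ)/def2-SVP in the gas phase, with each barrier counted from the reactant at its lowest located minimum, wherever nothing else is named. The optimisation itself yields a barrier of 14.6 kcal/mol above the reactant at its lowest located minimum, in electronic energy at B3LYP-D3(BJ)/def2-SVP in the gas phase. Two of the single points share one basis set. The first of them yields a barrier of 18.6 kcal/mol above the reactant at its lowest located minimum, in electronic energy at B3LYP/6-31G(d)//B3LYP-D3(BJ)/def2-SVP in the gas phase. A second functional in that basis set yields a barrier of 20.3 kcal/mol above the reactant at its lowest located minimum, in electronic energy at M06-2X/6-31G(d)//B3LYP-D3(BJ)/def2-SVP in the gas phase. That second functional, taken to another basis set, gives a barrier of 24.4 kcal/mol above the reactant at its lowest located minimum, in electronic energy at M06-2X/def2-TZVP//B3LYP-D3(BJ)/def2-SVP in the gas phase. Two further functionals share this other basis set. One of them gives a barrier of 22.7 kcal/mol above the reactant at its lowest located minimum, in electronic energy at PBE0-D3(BJ)/def2-TZVP//B3LYP-D3(BJ)/def2-SVP in the gas phase. The remaining one comes out with a barrier of 26.3 kcal/mol above the reactant at its lowest located minimum, in electronic energy at ωB97M-V/def2-TZVP//B3LYP-D3(BJ)/def2-SVP in the gas phase.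

Now the reaction energies, with the reactant `O=[S@@](SCc1ccccc1)C(F)(F)F` on the left and `OSC(F)(F)F` and `S=Cc1ccccc1` on the right. The optimisation's own structures yield a 6.2 kcal/mol reaction energy between the separate, relaxed molecules of the two sides, in electronic energy at B3LYP-D3(BJ)/def2-SVP in the gas phase. The two single points in the shared basis set give a 1.8 kcal/mol reaction energy between the separate, relaxed molecules of the two sides, in electronic energy at B3LYP/6-31G(d)//B3LYP-D3(BJ)/def2-SVP in the gas phase and a 4.7 kcal/mol reaction energy between the separate, relaxed molecules of the two sides, in electronic energy at M06-2X/6-31G(d)//B3LYP-D3(BJ)/def2-SVP in the gas phase. The second functional in its other basis set gives a 10.3 kcal/mol reaction energy between the separate, relaxed molecules of the two sides, in electronic energy at M06-2X/def2-TZVP//B3LYP-D3(BJ)/def2-SVP in the gas phase. The next functional gives a 17.0 kcal/mol reaction energy between the separate, relaxed molecules of the two sides, in electronic energy at PBE0-D3(BJ)/def2-TZVP//B3LYP-D3(BJ)/def2-SVP in the gas phase, and the last gives a 12.3 kcal/mol reaction energy between the separate, relaxed molecules of the two sides, in electronic energy at ωB97M-V/def2-TZVP//B3LYP-D3(BJ)/def2-SVP in the gas phase.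

How far does each single point lie from the optimisation's own barrier, taken in the same order? For the first of the single points, from B3LYP-D3(BJ)/def2-SVP to B3LYP/6-31G(d)//B3LYP-D3(BJ)/def2-SVP the barrier, counted from the reactant at its lowest located minimum, rises by 4.0 kcal/mol; both barriers are in electronic energy in the gas phase. With the second functional in that basis set, from B3LYP-D3(BJ)/def2-SVP to M06-2X/6-31G(d)//B3LYP-D3(BJ)/def2-SVP the barrier, counted from the reactant at its lowest located minimum, rises by 5.7 kcal/mol; both barriers are in electronic energy in the gas phase. With that functional in its other basis set, from B3LYP-D3(BJ)/def2-SVP to M06-2X/def2-TZVP//B3LYP-D3(BJ)/def2-SVP the barrier, counted from the reactant at its lowest located minimum, rises by 9.8 kcal/mol; both barriers are in electronic energy in the gas phase. For the next functional, from B3LYP-D3(BJ)/def2-SVP to PBE0-D3(BJ)/def2-TZVP//B3LYP-D3(BJ)/def2-SVP the barrier, counted from the reactant at its lowest located minimum, rises by 8.1 kcal/mol; both barriers are in electronic energy in the gas phase. For the last, from B3LYP-D3(BJ)/def2-SVP to ωB97M-V/def2-TZVP//B3LYP-D3(BJ)/def2-SVP the barrier, counted from the reactant at its lowest located minimum, rises by 11.7 kcal/mol; both barriers are in electronic energy in the gas phase.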